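Which bonds change in this step, and what sits at the atoms that react? Read the groups off the drawing: `O=C1CC[N+:4](=[CH2:7])[N-:8]1.[CH2:6]=[CH2:2]>>O=C1CC[N:4]2[CH2:7][CH2:6][CH2:2][N:8]12`. The step drawn here, read from left to right, is a 1,3-dipolar cycloaddition of an azomethine imine to an alkene. The left-hand molecule is a five-membered ring that holds N4 and N8 side by side, two ring methylene groups and a carbonyl carbon. N4 bears the formal positive charge; it is bonded to a ring methylene group and carries C7, a methylene end outside the ring, through a double bond. N8 bears the formal negative charge and is bonded to the carbonyl carbon. The partner is ethene: C6 and C2 are two unsubstituted methylene ends joined by a double bond. Two bonds form, C7-C6 and N8-C2. C7-N4 drops to a single bond, and C6-C2 drops to a single bond. New in the product is a second five-membered ring, fused to the old one along the nitrogen-nitrogen bond, with a chain of three methylene groups linking N4 to N8 and no formal charge on either nitrogen. Both barriers start from the separated molecules; B3LYP-D3(BJ)/def2-SVP is the level of geometries, harmonic frequencies and energies alike; the gases are ideal, 1 atm each, 298.15 K; in this class two molecules meet at the saddle point. Zero-point energy, thermal enthalpy and entropy all change on the way up; the first two changes, and minus the temperature times the third, make the electronic barrier a free energy of activation. This step has an electronic barrier of 5.0 kcal/mol; in free energy it stands at 18.7 kcal/mol: a correction of +13.7 kcal/mol. Taken alone the entropy term amounts to +12.7 kcal/mol; joining two freely moving molecules into one unit at the saddle point trades translation and rotation for vibration. In the 339 steps counted for this class the median correction is +15.1 kcal/mol, four in five from +14.2 kcal/mol to +16.0 kcal/mol; this step's correction lies under that range. Add 15.1 kcal/mol to a further step's electronic barrier to estimate its barrier in free energy; of the class's counted steps at least four in five lay within the margin, 0.9 kcal/mol. 5.0 kcal/mol plus 15.1 kcal/mol makes 20.1 kcal/mol; computed: 18.7 kcal/mol; the gap, 1.4 kcal/mol, lies outside the margin.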